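Which bonds have to be made and broken in `C[c:3]1[n:2][n:5][cH:9][n:6][n:1]1.COB(OC)[C:8]#[CH:7]>>COB(OC)[C:8]1=[CH:7][C@:3]2(C)[N:2]=[N:5][C@H:9]1[N:6]=[N:1]2`: C3-C7 and C8-C9 on the one hand, and what on the other? The step drawn here, read from left to right, is a Diels-Alder reaction of an azine with an alkyne.

Start with the left side. `C[c:3]1[n:2][n:5][cH:9][n:6][n:1]1` is the azine, a ring of six atoms, four nitrogens and two carbons. Its carbon C3 carries a methyl group and its carbon C9 a hydrogen; N1 and N2 flank C3, and N5 and N6 flank C9. The partner `[CH:7]#[C:8]B(OC)OC` is the alkyne: C7 carries a hydrogen, and C8 carries a boron atom with two methoxy groups.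

What stands on the right? `COB(OC)[C:8]1=[CH:7][C@:3]2(C)[N:2]=[N:5][C@H:9]1[N:6]=[N:1]2` is a single bridged bicyclic molecule. C3, with its methyl group, is now joined to the hydrogen-bearing C7, and C9, with its hydrogen, to the boron-bearing C8. And what is gone? As drawn, no bond is lost outright. C7-C8 is triple on the left and double on the right. C3-N1, C3-N2, N5-C9 and N6-C9 each drop to a single bond, while N1-N6 and N2-N5 each rise to a double bond. You now have C3 and C9 as bridgeheads, joined by three bridges: N2-N5, N1-N6 and C7-C8.

Reaction energies are differences between the separate, relaxed molecules of the two sides; all energies are electronic energies in the gas phase; both levels are run on one set of geometries, from B3LYP-D3(BJ)/def2-SVP. This step's reaction energy is -37.5 kcal/mol at B3LYP-D3(BJ)/def2-SVP and -32.3 kcal/mol at B3LYP-D3(BJ)/def2-TZVP, a shift of +5.2 kcal/mol. Within the class, over 182 counted steps, the median shift is +5.2 kcal/mol, with eight of ten between +4.1 kcal/mol and +6.1 kcal/mol; this step is among those counted and lies inside that span. On a further step of the class, its reaction energy at B3LYP-D3(BJ)/def2-SVP plus 5.2 kcal/mol stands for the one at B3LYP-D3(BJ)/def2-TZVP; 1.1 kcal/mol is the margin, that span's farthest reach from its median; it is the shift's spread that the margin measures: how near either level comes to the true value is another matter. On this step -37.5 kcal/mol plus 5.2 kcal/mol gives -32.3 kcal/mol, which is the value computed at B3LYP-D3(BJ)/def2-TZVP to the tenth; the rule aside, 5.2 kcal/mol separates the value at B3LYP-D3(BJ)/def2-SVP from the value at B3LYP-D3(BJ)/def2-TZVP.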